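Two bonds to hydrogen have to change in this step, `C[C:8](=[CH:4][CH-:2][N+:5](c1ccc(Cl)cc1)=[CH2:6])[CH3:7]>>C[C:8](/[CH:4]=[CH:2]\[N:5](c1ccc(Cl)cc1)[CH3:6])=[CH2:7]`: H7-C7 has to break and H7-C6 has to form. The step drawn here, read from left to right, is a [1,6] shift of hydrogen from a methyl group, cis to the dipole on the far carbon of the vinyl group, to the methylene end of a vinyl azomethine ylide, giving an N-methyl-1-aminodiene. C7 belongs to a methyl group on C8, and C6 is the methylene carbon on N5, which also bears the chlorophenyl ring. In the reactant as drawn, N5 carries the positive charge and C2 the negative one; the product as drawn carries neither. In the same step, C7-C8 rises to a double bond and C4-C2 rises to a double bond, C8-C4 drops to a single bond and N5-C6 drops to a single bond.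

What has to be known before anyone quotes a barrier for this? How high is the saddle point, counted from where, by which method, and in which surroundings? Any energy has to come with its terms: what follows is electronic energy at ωB97M-V/def2-TZVP on geometries from B3LYP-D3(BJ)/def2-SVP in the gas phase, with each barrier counted from the reactant at its lowest located minimum, wherever nothing else is named. For the passage of H7 from C7 to C6, the calculation gives a barrier that comes to 5.9 kcal/mol above the reactant at its lowest located minimum, in electronic energy at ωB97M-V/def2-TZVP//B3LYP-D3(BJ)/def2-SVP in the gas phase.

Is that the only defensible count? The path has a reactant end of its own, and a careful reader asks what the count looks like from there. The same saddle point then shows a barrier that comes to 5.6 kcal/mol above the minimum at the reactant end of the path, in electronic energy at ωB97M-V/def2-TZVP//B3LYP-D3(BJ)/def2-SVP in the gas phase.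

Does the method move the number? Keep the structures and change only the way the energy is worked out. Keeping the structures of the saddle point and of the minima on both sides as B3LYP-D3(BJ)/def2-SVP gave them, the barrier in electronic energy above the reactant at its lowest located minimum in the gas phase is 4.2 kcal/mol at B3LYP-D3(BJ)/def2-SVP, 5.6 kcal/mol at B3LYP/6-31G(d), 4.2 kcal/mol at B3LYP-D3(BJ)/6-31G(d), 6.5 kcal/mol at M06-2X/def2-TZVP and 5.9 kcal/mol at ωB97M-V/def2-TZVP. How far does each of these stand from the level that supplied the geometries? For the first comparison, from B3LYP-D3(BJ)/def2-SVP to B3LYP/6-31G(d)//B3LYP-D3(BJ)/def2-SVP the barrier, counted from the reactant at its lowest located minimum, rises by 1.4 kcal/mol; both barriers are in electronic energy in the gas phase. Next, from B3LYP-D3(BJ)/def2-SVP to B3LYP-D3(BJ)/6-31G(d)//B3LYP-D3(BJ)/def2-SVP the barrier, counted from the reactant at its lowest located minimum, moves by 0.0 kcal/mol: the two values count as about the same; both barriers are in electronic energy in the gas phase. Then, from B3LYP-D3(BJ)/def2-SVP to M06-2X/def2-TZVP//B3LYP-D3(BJ)/def2-SVP the barrier, counted from the reactant at its lowest located minimum, rises by 2.3 kcal/mol; both barriers are in electronic energy in the gas phase.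

What do the surroundings do? Two continuum models for each of two solvents address that. For the first solvent, at B3LYP-D3(BJ)/def2-SVP, in electronic energy, a conductor-like polarizable continuum model of acetonitrile in place of the gas phase moves the barrier, counted from the reactant at its lowest located minimum, by 0.5 kcal/mol: the two values count as about the same; likewise, at B3LYP-D3(BJ)/def2-SVP, in electronic energy, the SMD (solvation model based on density) continuum model of acetonitrile in place of the gas phase moves the barrier, counted from the reactant at its lowest located minimum, by 0.3 kcal/mol: the two values count as about the same. For the second, at B3LYP-D3(BJ)/def2-SVP, in electronic energy, a conductor-like polarizable continuum model of toluene in place of the gas phase moves the barrier, counted from the reactant at its lowest located minimum, by 0.3 kcal/mol: the two values count as about the same; likewise, at B3LYP-D3(BJ)/def2-SVP, in electronic energy, the SMD (solvation model based on density) continuum model of toluene in place of the gas phase moves the barrier, counted from the reactant at its lowest located minimum, by 0.0 kcal/mol: the two values count as about the same.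

One question remains: where does the step lead? The hydrogen shift ends with a -26.0 kcal/mol reaction energy between the minima at the two ends of the path, in electronic energy at B3LYP-D3(BJ)/def2-SVP in the gas phase. The same two minima give a -30.5 kcal/mol reaction energy between the minima at the two ends of the path, in electronic energy at ωB97M-V/def2-TZVP//B3LYP-D3(BJ)/def2-SVP in the gas phase.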